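Which bonds have to be made and broken in the step `[Cl:5][C:6][Cl:3].CCOC(=O)[CH:2]=[C:7](C)C>>CCOC(=O)[C@H:2]1[C@@:6]([Cl:5])([Cl:3])[C:7]1(C)C`, and where does this step stand in its class?

As drawn, from left to right, this step is an addition of a singlet carbene to an alkene (cyclopropanation).

C6-C2 and C6-C7 have to be made, two new bonds that meet at C6. No bond is drawn as breaking, and C2-C7 drops to a single bond. One reactant, `[Cl:5][C:6][Cl:3]`, is dichlorocarbene: its carbon C6 is bonded to Cl5 and Cl3 and to nothing else. The other reactant, `CCOC(=O)[CH:2]=[C:7](C)C`, is an ethyl ester with a carbon-carbon double bond between C2 and C7. C2 carries one hydrogen and the ester group, attached through its carbonyl carbon; C7 carries two methyl groups and no hydrogen. C6 has two neighbours in the carbene and four in the product, while C2 and C7 each gain one neighbour, C6. The product, `CCOC(=O)[C@@H]1C(C)(C)C1(Cl)Cl`, is a substituted cyclopropane, its ring of three carbons made up of one carbon with the ester group and a hydrogen, one with two chlorines and one with two methyl groups. C2 is the one stereocentre of the product as drawn. The two reactants give one molecule, and no atom is left over.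

A reaction energy is the difference between the separate, relaxed molecules of the two sides; only the level of the energy changes: the geometries are those of B3LYP-D3(BJ)/def2-SVP; the comparison is of electronic energies in the gas phase. For this step the calculation gives a reaction energy of -66.7 kcal/mol at B3LYP-D3(BJ)/def2-SVP and of -64.7 kcal/mol at ωB97M-V/def2-TZVP, a shift of +2.0 kcal/mol. In this class, with 134 steps counted, the shift has its median at +5.1 kcal/mol; +3.1 kcal/mol to +5.7 kcal/mol holds eight of ten; among those counted, this step lies under that span. With a further step of this class in hand, add 5.1 kcal/mol to the value at B3LYP-D3(BJ)/def2-SVP, and the result estimates its reaction energy at ωB97M-V/def2-TZVP; the margin is 2.0 kcal/mol, that span's farthest reach from its median; it is the shift's spread that the margin measures: how near either level comes to the true value is another matter. For this step the rule yields -66.7 kcal/mol plus 5.1 kcal/mol, that is -61.6 kcal/mol; at ωB97M-V/def2-TZVP the calculation gives -64.7 kcal/mol; the difference, 3.1 kcal/mol, is outside the margin.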